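In `CC(C)/[CH:5]=[S+:6]/[O-:7].C1COC([C:8]#[CH:3])O1>>CC(C)[C@@H:5]1[S:6][O:7][CH:3]=[C:8]1C1OCCO1`, an isopropyl group sits on C5 and a saturated five-membered ring with two oxygen atoms sits on C8. As drawn, from left to right, this step is a 1,3-dipolar cycloaddition of a sulfine (a thiocarbonyl oxide) to an alkyne. The sulfine `CC(C)/[CH:5]=[S+:6]/[O-:7]` presents a chain of three atoms, C5, S6 and O7. C5 is double-bonded to S6, and S6 bears O7. The formal charges stand on S6, positive, and on O7, negative. Besides the isopropyl group, C5 bears one hydrogen atom. The alkyne `C1COC([C:8]#[CH:3])O1` is terminal: C3 bears one hydrogen atom, and C8 is triple-bonded to C3. The other neighbour of C8 is the ring carbon between the two ring oxygen atoms, and that carbon bears one hydrogen atom of its own. Each alkyne carbon therefore has a carbon or a hydrogen as its substituent, and the oxygen atoms of the ring stand one bond further out from C8. The ends of the sulfine chain add across the alkyne with a definite orientation as drawn: the carbon end goes to the alkyne carbon that bears the ring, and the oxygen end goes to the alkyne carbon that bears hydrogen. Thus C5-C8 forms and O7-C3 forms. In the same step C5-S6 drops to a single bond and C8-C3 drops to a double bond, and the formal charges are gone. The product `CC(C)[C@@H:5]1[S:6][O:7][CH:3]=[C:8]1C1OCCO1` holds a new five-membered ring of C5, S6, O7, C3 and C8, with its double bond between C3 and C8. C5 is now a stereocentre that bears the isopropyl group and one hydrogen atom, C3 bears O7 and its hydrogen atom, and C8 keeps the oxygen-containing ring. Gas phase, electronic energies, barriers from the complex of the two partners; the geometries come from B3LYP-D3(BJ)/def2-SVP. This step's barrier reads 20.1 kcal/mol at B3LYP/def2-SVP and 17.0 kcal/mol at B3LYP-D3(BJ)/def2-SVP, a move by -3.1 kcal/mol. Among the 46 steps of its class computed alike the median move is -2.6 kcal/mol; between -4.0 kcal/mol and -1.4 kcal/mol lie eight of ten: this step lies inside that span. What to allow for on a next step of this class computed alike: 1.4 kcal/mol around the barrier at B3LYP/def2-SVP with the class's median added, as in eight of ten or more of these steps. This step's own sum, 17.5 kcal/mol, misses its barrier at B3LYP-D3(BJ)/def2-SVP by 0.5 kcal/mol: within the allowance; with nothing added the two barriers lie 3.1 kcal/mol apart; this step is one of the 46 steps counted.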